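At the reactant end of the path, before any bond has started to change, two separate molecules are present: `O=C=CC(=O)Cl` and `O=CCC(F)F`. With its reacting atoms labelled, the step as drawn is `Cl[C:3]([CH:8]=[C:1]=[O:6])=[O:2].FC(F)C[CH:7]=[O:4]>>FC(F)C[C@H:7]1[O:2][C:3](Cl)=[CH:8][C:1](=[O:6])[O:4]1`. The step drawn here, read from left to right, is a [4+2] cycloaddition of an alpha-oxoketene with a carbonyl compound to a 1,3-dioxin-4-one.

The ketene, labelled `Cl[C:3]([CH:8]=[C:1]=[O:6])=[O:2]`, contains the five-atom chain O6, C1, C8, C3, O2. C1 is the central carbon of the ketene unit, doubly bonded to O6 on one side and to C8 on the other. C8 bears one hydrogen and joins the ketene unit to C3 by a single bond. C3 is the carbon of an acid chloride group: it bears the chlorine atom and is doubly bonded to O2. The aldehyde, labelled `FC(F)C[CH:7]=[O:4]`, has its carbonyl group in C7 and O4. C7 bears one hydrogen and a methylene group, and that methylene group carries a difluoromethyl group, which places both fluorine atoms on the carbon next but one to C7.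

Reading the labels across the arrow gives the new connections. O2-C7 is one new bond, joining the acid chloride oxygen to the aldehyde carbon. C1-O4 is the other new bond, joining the central ketene carbon to the aldehyde oxygen. Two bonds form, no bond breaks, and no atom leaves either molecule. The rest of the change runs along the existing framework: C3-C8 rises to a double bond, while O2-C3, C8-C1 and C7-O4 each drop to a single bond. The carbon-chlorine bond and the carbon-fluorine bonds stand outside these changes.

The product is `FC(F)C[C@H:7]1[O:2][C:3](Cl)=[CH:8][C:1](=[O:6])[O:4]1`, with a six-membered ring that runs through O2, C3, C8, C1, O4 and C7. In this ring C3 bears the chlorine atom and C8 its hydrogen, the two carbons now joined by the double bond. C1 is a carbonyl carbon with O6 outside the ring, bonded to C8 and O4. C7 stands between O2 and O4, bears its hydrogen and the difluorinated side chain, and is drawn with a defined configuration.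

At B3LYP-D3(BJ)/def2-SVP in the gas phase: electronic energies, counted from the complex of the two partners; a bond's progress is the share made of its change in Wiberg bond order between the path's two ends. The barrier comes to 7.5 kcal/mol, the reaction energy to -13.7 kcal/mol. The saddle point has O2-C7 at 2.15 Å (bond order 0.18) and C1-O4 at 1.83 Å (bond order 0.39). The 136 steps of its class, computed alike, have a median of 24% for how far the two forming bonds have come at the saddle point, and eight of ten lie between 19% and 32%; here it is 30% on the mean: this step lies inside that span. These steps split at their median reaction energy, -22.6 kcal/mol: the more downhill half has its saddle points at a median of 22%, the other half at 27%: in this class the bonds have come less far at the saddle points of the more downhill steps; this step is of the less downhill half. Beside two other classes computed alike, from the most downhill on, each with its median reaction energy and the median of how far the bonds have come at its saddle points: a 1,5-electrocyclisation of a C-vinyl azomethine ylide, 95 steps: -40.9 kcal/mol, 31%; this step's class, 136 steps: -22.6 kcal/mol, 24%; a [2+2] cycloreversion of a 4-alkylidene beta-lactone to two ketenes, 53 steps: +24.5 kcal/mol, 57%. In this step's class the bonds have come within 8 points of the class's median in eight of ten or more of the steps: so much to allow for on a next step of the class; less far the more downhill that next step is.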